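At the reactant end of the path, before any bond has started to change, the molecule is `CO[C:8]1=[CH:7][C:6](=O)[C@H:5]1C(F)F`. What does it contain? A ring of four carbon atoms carries one carbon-carbon double bond and one carbonyl group.

Which atom is which? C5 is the saturated ring carbon, drawn as a stereocentre. C6 is the carbonyl carbon. C7 and C8 share the double bond. Read round the ring, the atoms run C5, C6, C7, C8, and C8 is bonded back to C5.

What stands at the other end of the path? The molecule there is `CO/[C:8]([CH:7]=[C:6]=O)=[CH:5]/C(F)F`, an open chain that ends in C7, C6 and the oxygen, joined by two adjacent double bonds. The step drawn here, read from left to right, is an electrocyclic ring opening of a cyclobutenone to a vinylketene.

Which bond breaks? C6-C5 breaks, and this single bond is the one that opens the ring. No new bond forms between atoms that were apart in the reactant. In the product, C7 and C8 stand between C6 and C5 along the chain.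

What happens to the other bonds of the ring? C6-C7 rises to a double bond. C8-C5 rises to a double bond. C7-C8 drops to a single bond. C6 goes from three bonded neighbours to two, the oxygen and C7. C5 goes from four bonded neighbours to three.

Which groups sit on the reacting atoms? C5 bears a hydrogen and a difluoromethyl group, whose carbon holds two fluorine atoms and one hydrogen. C8, the neighbour of C5 in both structures, bears a methoxy group through its oxygen. C7 bears one hydrogen. C6 bears the oxygen of the carbonyl group, doubly bonded to it at both ends of the path.

Do those groups change their carbon? Each stays where it is from one end of the path to the other: the difluoromethyl group on C5 and the methoxy group on C8, and in the product these two carbons are the two ends of the C8-C5 double bond.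

At B3LYP-D3(BJ)/def2-SVP in the gas phase: electronic energies, counted from the minimum at the reactant end of the path; a bond's progress is the share made of its change in Wiberg bond order between the path's two ends. The step has a barrier of 20.6 kcal/mol and a reaction energy of +0.6 kcal/mol. The saddle point has C6-C5 at 2.21 Å (bond order 0.34).

At the saddle point the breaking bond has come 64% of its way; its class, 632 steps computed alike, has a median of 59%, with eight of ten from 56% to 63%: this step lies at the upper edge of that span, within a point of its end. Halved at the median of their reaction energies, -1.5 kcal/mol, these steps show a median of 58% at the saddle points of the half with the lower reaction energies and of 60% in the other half: in this class the bonds have come less far at the saddle points of the steps with the lower reaction energies; this step is of the half with the higher reaction energies. Three classes computed alike, in the order of their median reaction energies, each with that median and with the median of how far the bonds have come at its saddle points: 46 steps of the kind a 1,3-dipolar cycloaddition of a nitrile ylide to an alkyne: -91.5 kcal/mol, 16%; 68 steps of the kind a [2+2] cycloaddition of two ketenes to a cyclobutane-1,3-dione: -27.8 kcal/mol, 39%; this step's own class, 632 steps: -1.5 kcal/mol, 59%. Within 4 points of the median of this step's class: there lie eight of ten or more of its steps, and so much a next step of the class has to allow for; less far the lower that next step's reaction energy.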